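Let us start with what is on the board. The reactant `Fc1cccc([C@@H:7]([O:9][CH:2]=[CH2:5])[CH:1]=[CH2:3])c1` has an oxygen, O9, joined on one side to a vinyl group, C2 and C5, and on the other side to C7. C7 also carries the fluorophenyl ring, with the fluorine meta to the point of attachment, and a second vinyl group, C1 and C3. In the product `Fc1cccc(/[CH:7]=[CH:1]/[CH2:3][CH2:5][CH:2]=[O:9])c1` we read an aldehyde at C2 and an alkene next to the ring. One bond forms, C5-C3. One bond breaks, O9-C7. Along the way C2-O9 rises to a double bond and C7-C1 rises to a double bond. C5-C2 drops to a single bond, and C1-C3 drops to a single bond. The reacting atoms form a ring of six atoms at the saddle point, and the shape we are looking at is the boat.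

What would one expect from the structures alone? The forecaster reasoned that the boat should cost extra compared with a chair. It thought that the aryl group on C7 would help the cleavage, since the new alkene would end up conjugated with the ring. The forecaster judged that the meta fluorine would work against this help only weakly. For the energy of reaction, the forecaster argued that trading a carbon-oxygen single bond and a carbon-carbon double bond for a carbonyl group and a carbon-carbon single bond should release energy, and that the conjugation of the trans alkene with the ring should add to it.

Now we need a convention: barriers are counted from the reactant at its lowest located minimum; unless something else is named they are given in electronic energy, in the gas phase, at ωB97M-V/def2-TZVP//B3LYP-D3(BJ)/def2-SVP. For this saddle point the calculation finds a barrier in electronic energy above the reactant at its lowest located minimum at ωB97M-V/def2-TZVP//B3LYP-D3(BJ)/def2-SVP in the gas phase that comes to 35.6 kcal/mol. On the height of the climb, the blind forecast of 29.0 kcal/mol for the barrier in electronic energy above the reactant at its lowest located minimum at ωB97M-V/def2-TZVP//B3LYP-D3(BJ)/def2-SVP in the gas phase came out 6.6 kcal/mol too low. The blind forecast of -22.0 kcal/mol for the reaction energy in electronic energy between the separate, relaxed molecules of the two sides at ωB97M-V/def2-TZVP//B3LYP-D3(BJ)/def2-SVP in the gas phase came out 2.4 kcal/mol too low.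

The same saddle point can be quoted in other kinds of energy, and we walk through them in turn. With the vibrations' ground level counted in, going from electronic energy to electronic energy with zero-point energy at B3LYP-D3(BJ)/def2-SVP in the gas phase lowers the barrier, counted from the reactant at its lowest located minimum, by 1.7 kcal/mol. One kind further, going from electronic energy to enthalpy at B3LYP-D3(BJ)/def2-SVP in the gas phase lowers the barrier, counted from the reactant at its lowest located minimum, by 1.8 kcal/mol. Then we have a barrier in free energy (harmonic, 1 atm) above the reactant at its lowest located minimum at ωB97M-V/def2-TZVP//B3LYP-D3(BJ)/def2-SVP in the gas phase that comes to 33.8 kcal/mol.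

The treatment of low modes after Grimme lets the entropy of each vibration lie between that of a harmonic oscillator and that of a free rotor, closer to the rotor the softer the vibration, while zero-point energy and enthalpy stay harmonic. Treated this way, we get a barrier in free energy (low modes after Grimme, 1 atm) above the reactant at its lowest located minimum at ωB97M-V/def2-TZVP//B3LYP-D3(BJ)/def2-SVP in the gas phase that comes to 34.0 kcal/mol. What remains is the standard state, and there we write down a barrier in free energy (harmonic, 1 M) above the reactant at its lowest located minimum at ωB97M-V/def2-TZVP//B3LYP-D3(BJ)/def2-SVP in the gas phase that comes to 33.8 kcal/mol.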